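`O=[c:8]1[o:5][n:3][c:6](-[c:9]2ccoc2)[o:4]1`

Which bonds change between which atoms in the reaction below, and what barrier does it carry?

As drawn, C6 bears a furan ring through C9, and C8 bears a carbonyl oxygen outside its ring: `O=[c:8]1[o:5][n:3][c:6](-[c:9]2ccoc2)[o:4]1>>O=[C:8]=[O:5].c1c[c:9]([N:3]=[C:6]=[O:4])co1`. The step drawn here, read from left to right, is a loss of carbon dioxide from a dioxazolone to an isocyanate (the Lossen type).

The reactant `O=[c:8]1[o:5][n:3][c:6](-[c:9]2ccoc2)[o:4]1` is two rings linked by a single bond between C6 and C9. One is the five-membered furan, in which C9 is a ring carbon with no bond to the furan oxygen. The other is the five-membered dioxazolone ring, running C8, O5, N3, C6, O4 and back to C8. In this ring, N3 has a single bond to O5 and a double bond to C6, while C6 has a single bond to O4. C8 stands between O5 and O4, and its unlabelled carbonyl oxygen stays on it throughout. N3, O4 and O5 carry nothing outside the ring.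

Three bonds break and one forms. N3-O5 breaks and C8-O4 breaks, which divides the ring into one fragment of C8 and O5 and another of N3, C6 and O4. C9-C6 breaks as well, and C9-N3 forms, so the furan ring passes from C6 to N3. In the same step, O5-C8 rises to a double bond and C6-O4 rises to a double bond.

C8 now bears two carbon-oxygen double bonds in `O=C=O`. In `[O:4]=[C:6]=[N:3][c:9]1ccoc1`, N3 bears the furan ring, and C6 stands between N3 and O4 with a double bond to each.

The geometries come from B3LYP-D3(BJ)/def2-SVP; the barriers, electronic energies in the gas phase, count from the reactant at its lowest located minimum. The barrier of this step: 41.4 kcal/mol at B3LYP-D3(BJ)/def2-SVP; 37.5 kcal/mol at B3LYP-D3(BJ)/def2-TZVP; the move, -3.9 kcal/mol. The 132 steps of its class computed alike show -3.9 kcal/mol in the median for that change, eight of ten between -4.5 kcal/mol and -3.1 kcal/mol: this step lies inside that span. What to allow for on a next step of this class computed alike: 0.8 kcal/mol around the barrier at B3LYP-D3(BJ)/def2-SVP with the class's median added, as in eight of ten or more of these steps. Tried on this step: 37.5 kcal/mol expected, 37.5 kcal/mol found at B3LYP-D3(BJ)/def2-TZVP: off by 0.0 kcal/mol, inside the allowance.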